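Problem. For the step `C[C:9]1([CH3:7])C[N-:4][O:5][C:2]1=[NH2+]>>C[C:9]1=[C:2](N)[O:5][N:4]([CH3:7])C1`, how high is the barrier, and where between reactant and product does the transition state stand? On the convention of the answer: energies are given in electronic energy at B3LYP-D3/TZVP in the gas phase, unless something else is named, and a barrier is counted from the reactant as the data set optimised it on its own. The RGD1 data set reports no path followed from this saddle point at a DFT level; it assigned the saddle point to this reaction with a trained classifier; the energies, at B3LYP-D3/TZVP, are the set's own, and the bond orders and charges are ours, at B3LYP-D3(BJ)/def2-SVP on the set's geometries.

Solution. The drawn structures come before any number. The reactant `C[C:9]1([CH3:7])C[N-:4][O:5][C:2]1=[NH2+]` is a five-membered ring made of C9, a methylene carbon, N4, O5 and C2. C9 is quaternary and carries two methyl groups, one of them C7. N4 bears a formal negative charge, and the exocyclic nitrogen that is double-bonded to C2 bears the formal positive charge. In the product `C[C:9]1=[C:2](N)[O:5][N:4]([CH3:7])C1` the same ring is neutral. The methyl group C7 stands on N4, C9 keeps one methyl group, and the exocyclic nitrogen is an amino group on C2. Two bonds must therefore change hands: C7-N4 forms, and C7-C9 breaks. C2-C9 rises to a double bond. C9 and N4 are not bonded to each other in either structure; the methylene carbon stands between them. The reacting atoms at the saddle point thus form a ring of four atoms: C9, the methylene carbon, N4 and C7.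

What height would one expect from this picture? The forecaster reasoned that N4 acts as the nucleophile and that C9 acts as the leaving group. It reasoned that the electron pair left on C9 would go into the bond to C2 and cancel the formal charges. The forecaster judged that a cyclic, front-side methyl shift would have poor orbital overlap and should therefore cost much energy. It thought that the anionic nitrogen and the developing double bond would take something off that cost. For the geometry, the forecaster expected two long partial bonds of like length, with the breaking one expected to be slightly the longer.

For the height, the calculation gives a barrier of 44.7 kcal/mol in electronic energy at B3LYP-D3/TZVP in the gas phase (above the reactant as the data set optimised it on its own). On the barrier: the blind forecast of 42.0 kcal/mol for the barrier in electronic energy at B3LYP-D3/TZVP in the gas phase (above the reactant as the data set optimised it on its own) lies 2.7 kcal/mol under the calculated value. The balance between the two sides comes out as a reaction energy of -22.4 kcal/mol in electronic energy at B3LYP-D3/TZVP in the gas phase (between the molecules of the two sides, each as the data set optimised it on its own). For the back reaction the calculation gives a reverse barrier of 67.1 kcal/mol in electronic energy at B3LYP-D3/TZVP in the gas phase (above the product as the data set optimised it on its own).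

The next question is where C7 stands between its two partners. The calculated saddle point has C7-N4 at 2.35 Å and C7-C9 at 2.28 Å at the transition state. The forecaster's guess that the breaking bond would be slightly the longer did not hold. On the forming bond: the forecast of 2.10 Å for C7-N4 is 0.25 Å shorter than the calculated value. On the breaking bond: the forecast of 2.15 Å for C7-C9 is 0.13 Å shorter than the calculated value and counts as a hit.

The last question is how far the bonding has changed in that picture. A word on terms: by bond order is meant the Wiberg bond order in the IAO basis, by charge the IAO charge, at B3LYP-D3(BJ)/def2-SVP on the data set's geometries. The methyl carbon is bound to both partners in part, the calculation giving C7-N4 with a bond order of 0.44 at the transition state and C7-C9 with a bond order of 0.38. Measured as shares of the change between the two sides, C7-N4 has made 42% of its change in bond order, and C7-C9 has made 61% of its change in bond order. For the pair, on average the two forming and breaking bonds stand at 52% of their change in bond order. The ring bond next to C9 takes part as well, the calculation giving C2-C9 with a bond order of 1.36. On the position asked for in the problem, the calculation says that the saddle point is central.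

Answer: a barrier of 44.7 kcal/mol in electronic energy at B3LYP-D3/TZVP in the gas phase (above the reactant as the data set optimised it on its own); a central transition state.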